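`CCO[C@H:7]1[O:5][O:8][O:2][C@@H:9]1C`

Take C7-C9 and O8-O2, the two bonds that have to break, and find them in the reaction as drawn: `CCO[C@H:7]1[O:5][O:8][O:2][C@@H:9]1C>>C[CH:9]=[O:2].CCO/[CH:7]=[O+:5]/[O-:8]`. The step drawn here, read from left to right, is a cycloreversion of a primary ozonide to a carbonyl oxide and a carbonyl compound.

What are you looking at on the left? It is a five-membered ring of C7, O5, O8, O2 and C9. The three oxygens stand in an unbroken chain, O5 to O8 to O2, and the two carbons are bonded to each other. What sits on those carbons? C7 carries an ethoxy group and one hydrogen, and C9 carries a methyl group and one hydrogen. Both carbons are drawn as stereocentres, each with its configuration given. Every bond of the ring is a single bond, and no atom in the molecule bears a formal charge.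

Now cut the ring in your mind. C7-C9 breaks, and O8-O2 breaks. That leaves two fragments: C9 with O2 on one side, C7 with O5 and O8 on the other. And which bonds are made? No bond forms between atoms that were apart, so you look at bonds already there. O2-C9 rises to a double bond, and C7-O5 rises to a double bond.

What is new on the right, then? C9 bears O2 as a carbonyl oxygen, next to its methyl group and hydrogen. C7 keeps its ethoxy group and hydrogen and is doubly bonded to O5, which now carries a formal positive charge. O5 holds O8 as a terminal oxygen with a formal negative charge. Neither C7 nor C9 is drawn as a stereocentre on the right, and one molecule has become two.

Counted from the reactant at its lowest located minimum; in this class one molecule passes through the saddle point; all at B3LYP-D3(BJ)/def2-SVP, geometries and harmonic frequencies too, as an ideal gas at 298.15 K and 1 atm. The Gibbs free energy of activation is the electronic barrier plus the changes in zero-point energy and thermal enthalpy, plus the entropy term, which is minus the temperature times the change in entropy. This reaction's barrier: 18.4 kcal/mol in electronic energy, 16.6 kcal/mol in free energy; the correction is -1.8 kcal/mol. The entropy term alone comes to -0.1 kcal/mol: a single molecule keeps its translation and nearly all its rotation on the way to the saddle point. Four in five of 32 counted reactions of the class show a correction from -2.5 kcal/mol to -1.6 kcal/mol, median -2.1 kcal/mol; here it lies inside that range. A margin of 0.5 kcal/mol around the electronic barrier less 2.1 kcal/mol took in at least four in five of these reactions: keep it for a further reaction. Here: 18.4 kcal/mol less 2.1 kcal/mol leaves 16.3 kcal/mol, against 16.6 kcal/mol computed: 0.3 kcal/mol apart, inside the margin.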